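I start at the reactant end of the path, with the ylide as drawn. The reaction is `C[C:2]#[N+:1][CH-:4]/[C:10](C)=[C:7](/C1OCCO1)[CH3:5]>>C/[CH:2]=[N:1]/[CH:4]=[C:10](/C)[C:7](C1OCCO1)=[CH2:5]`. As drawn, from left to right, this step is a [1,6] shift of hydrogen from a methyl group, cis to the dipole on the far carbon of the vinyl group, to the nitrile carbon of a C-vinyl nitrile ylide, giving a 2-azatriene.

I read it the way I read any scheme, going along the chain atom by atom. C2 carries a methyl group and is joined to N1, which bears the formal plus charge. N1 is joined to C4, a carbon with one hydrogen and the formal minus charge. C4 is joined to C10, which carries a second methyl group. C10 is double-bonded to C7. C7 holds the methyl carbon C5, with H5 among its three hydrogens, and it also holds a ring. The ring has five members, two of them oxygens, and the drawing leaves it untouched.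

Comparing the two sides of the scheme, one hydrogen changes hands. H5-C5 breaks and H5-C2 forms. The drawing also moves its double bonds: C7-C10 drops to a single bond, C5-C7 rises to a double bond, C10-C4 rises to a double bond, and C2-N1 drops from a triple to a double bond. The product side carries no formal charges, and C2 there holds one hydrogen and its methyl group. My eye goes to that hydrogen: it travels from C5 to C2, and the atoms lying between those two carbons along the chain are C7, C10, C4 and N1.

Now to the calculation. Unless something else is named, barriers are counted from the minimum at the reactant end of the path and given in electronic energy, in the gas phase, at B3LYP-D3(BJ)/def2-SVP. By bond order is meant the Wiberg bond order in the IAO basis.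

The atoms to watch are H5, C5 and C2. Once 1% of the stretch of the path in which the bonds change lies behind, the electronic energy at B3LYP-D3(BJ)/def2-SVP in the gas phase has come to 4.9 kcal/mol above the minimum at the reactant end of the path; H5-C2 measures 2.10 Å (bond order 0.05), H5-C5 measures 1.12 Å (0.89).

Where does the transition state lie? The transition state comes at 55% of the stretch of the path in which the bonds change. Judged by how far the bond changes have come at the transition state, 42% on average (under 40% early, over 60% late), the transition state is central; the per cent of the stretch says where it lies on the way, which is another measure.

How high does it stand? The calculation puts the climb at a 9.9 kcal/mol barrier at B3LYP-D3(BJ)/def2-SVP in the gas phase, in electronic energy, above the minimum at the reactant end of the path. Beside it stands a 13.4 kcal/mol barrier at ωB97M-V/def2-TZVP//B3LYP-D3(BJ)/def2-SVP in the gas phase, in electronic energy, above the minimum at the reactant end of the path. The path runs in one stage.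

Back to H5, C5 and C2, now on the product side of the transition state. Once 76% of the stretch of the path in which the bonds change lies behind, the electronic energy at B3LYP-D3(BJ)/def2-SVP in the gas phase has come to 1.1 kcal/mol above the minimum at the reactant end of the path; H5-C2 measures 1.13 Å (bond order 0.79), H5-C5 measures 1.72 Å (0.13). The point at 76% of that stretch is not the path's end: its energy stands 21.4 kcal/mol above the minimum at the product end of the path. The calculation gives a reaction energy of -20.3 kcal/mol at B3LYP-D3(BJ)/def2-SVP in the gas phase, in electronic energy, between the minima at the two ends of the path.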